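`[CH2:5]=[CH2:7].Fc1ccc([C:4](=[O:1])[O:2][OH:3])cc1>>[CH2:5]1[CH2:7][O:3]1.Fc1ccc([C:4]([OH:1])=[O:2])cc1`

`COC(=O)O[CH:7]=[CH2:5].Fc1ccc([C:4](=[O:1])[O:2][OH:3])cc1>>COC(=O)O[C@@H:7]1[CH2:5][O:3]1.Fc1ccc([C:4]([OH:1])=[O:2])cc1`

As drawn, from left to right, either reaction is an epoxidation of an alkene by a peracid (the Prilezhaev reaction).

In the hydrogen member and the methoxycarbonyloxy member alike, the oxidant is para-fluoroperbenzoic acid, a benzene ring with fluorine on one carbon and the peracid group on the carbon para to it. Within that group, C4 carries O1 by a double bond and O2 by a single bond; O2 is joined to O3, and O3 bears H3. Each alkene has a double bond between C5 and C7, and C5 is a methylene end in both. Three bonds form: C5-O3, C7-O3 and H3-O1. Two bonds break: O3-O2 and O3-H3. As drawn, C5-C7 drops to a single bond, C4-O1 drops to a single bond, and O2-C4 rises to a double bond. The one difference lies on C7. In the hydrogen member C7 bears hydrogen at that position, and the alkene is ethene. In the methoxycarbonyloxy member the methoxycarbonyloxy group stands there, joined to C7 through an oxygen atom and made up of a carbonyl carbon with a methoxy group. This group sits directly on an atom that gains a bond, and none of its own bonds is drawn as changing. One product of each reaction is para-fluorobenzoic acid. The other is an epoxide, a three-membered ring of two carbons and one oxygen: plain oxirane from the hydrogen member, and from the methoxycarbonyloxy member an oxirane that keeps the group on its ring carbon C7.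

At 1.0 kcal/mol or less a gap counts as too close to call; the numbers compared are barriers at B3LYP-D3(BJ)/def2-SVP in the gas phase; the zero of both barriers is the separated molecules; both kinds of energy are asked on one set of geometries, optimised at B3LYP-D3(BJ)/def2-SVP, with the harmonic frequencies from there; 298.15 K and 1 atm, ideal gas, are the conditions of the free energies; the free energy, unlike the electronic energy, counts that two separate molecules give up free motion to reach one saddle point.

For the hydrogen member the barrier in electronic energy is 14.9 kcal/mol, for the methoxycarbonyloxy member it is 12.6 kcal/mol, a gap of 2.3 kcal/mol with the methoxycarbonyloxy member as the lower.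

In free energy one finds a barrier of 24.8 kcal/mol for the hydrogen member and of 24.6 kcal/mol for the methoxycarbonyloxy member; the gap, 0.2 kcal/mol, is too close to call.

From electronic energy to free energy the hydrogen member's barrier moves by +9.9 kcal/mol and the methoxycarbonyloxy member's by +12.0 kcal/mol; with its sign, as the methoxycarbonyloxy member's barrier less the hydrogen member's, the gap reads -2.3 kcal/mol and then -0.2 kcal/mol: a move of 2.1 kcal/mol.

For the 551 pairs counted in this class, which 404 reactions make up, a single barrier moves by a median of 10.9 kcal/mol, the gap of a pair by a median of 0.3 kcal/mol, signs left aside; eight of ten gaps keep within 0.8 kcal/mol; among the 390 pairs with a called gap in electronic energy the order is the same in free energy for 361, the other way round for none and too close to call for 29; this pair is one of those counted.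

When a further pair of the class is taken up, the gap in electronic energy carries over to free energy as it is, within 0.8 kcal/mol in eight cases of ten; the barriers themselves move at least twice as far: 10.9 kcal/mol in the median against 0.3 kcal/mol; these numbers leave aside how near the harmonic treatment comes to the truth.

Worked on this pair: a move of 2.1 kcal/mol, beyond the 0.8 kcal/mol that eight of ten keep; the methoxycarbonyloxy member has the lower barrier in electronic energy; in free energy the two are too close to call.

How often such an estimate holds was counted on some computed cases of the class; for further cases it may hold less often.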